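How do I read these two reactions from their structures, and what does the calculation find for each of them?

Here they are, one after the other: the first reaction is `C[C@H:3]1[C:7](=O)[NH:14][C@@H:10]1O>>C/[CH:3]=[CH:10]/O.O=[C:7]=[NH:14]`, and the second reaction is `C[N:8]([CH:12]=[CH2:4])[N:11](C)[NH2:2]>>[H]/[N:2]=[N:11]\C.C/[N:8]=[CH:12]\[CH3:4]`. Begin with the drawings alone and keep the atom labels in view; every bond we talk about is named by them. A good way to start is to write down what goes in, then walk across the arrow and note each bond that changes.

Take the first reaction. What goes in is `C[C@H:3]1[C:7](=O)[NH:14][C@@H:10]1O`, a four-membered ring of three carbons and one nitrogen. Walk round it slowly. C3 carries a methyl group and a hydrogen, C7 is a carbonyl carbon, N14 is the ring nitrogen with its hydrogen, and C10 carries a hydroxyl group and a hydrogen. C7 and N14 stand next to each other, which puts an amide group inside the ring. Now read across the arrow. C3-C7 breaks and C10-N14 breaks, and these two bonds lie opposite each other in the ring. The other two ring bonds stay in place: C10-C3 rises to a double bond, and N14-C7 rises to a double bond. Check the hydrogens next. They sit on the methyl group, on C3, on N14, on C10 and on the hydroxyl oxygen, and each one stays on the atom that carried it. The oxygen on C7 stays there too, and the hydroxyl group stays on C10. At the end stand the enol `C/[CH:3]=[CH:10]/O`, with its methyl group on C3 and its hydroxyl group on C10, and isocyanic acid, `O=[C:7]=[NH:14]`. The ring has gone, and two double bonds stand where there were none between those atoms. At the transition state the reacting atoms form a ring of four atoms.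

The level is ωB97M-V/def2-TZVP on geometries from B3LYP-D3(BJ)/def2-SVP in the gas phase throughout; each barrier is counted from the minimum at the reactant end of the path. Temperature 298.15 K; zero-point and thermal terms from a frequency calculation at B3LYP-D3(BJ)/def2-SVP. From electronic energy to free energy, the first reaction's barrier in kcal/mol reads 44.3 (electronic energy), 42.4 (zero-point energy added), 42.5 (enthalpy), 42.2 (free energy, harmonic, 1 atm), 42.2 (free energy, low modes after Grimme, 1 M).

Turn now to the second reaction. What goes in is `C[N:8]([CH:12]=[CH2:4])[N:11](C)[NH2:2]`, an open chain with three nitrogens in a row. N8 carries a methyl group and a vinyl group, whose carbons are C12, bonded to N8, and C4, the methylene end. N11, in the middle, carries a methyl group. N2, at the open end, is an amino group, and H2 is one of its hydrogens. Follow H2 across the arrow: N2-H2 breaks and C4-H2 forms, which carries that hydrogen from nitrogen to carbon. The nitrogen chain comes apart too, where N11-N8 breaks. Three further bonds change their order: N11-N2 rises to a double bond, N8-C12 rises to a double bond, and C12-C4 drops to a single bond. Both methyl groups stay on their nitrogens. At the transition state the reacting atoms form a ring of six atoms, with H2 among them. At the end stand the diazene `[H]/[N:2]=[N:11]\C`, with its methyl group on N11 and a hydrogen on N2, and the imine `C/[N:8]=[CH:12]\[CH3:4]`, in which N8 keeps its methyl group and C4 has become a methyl group that holds the former H2.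

The barrier of the second reaction, kind by kind, in kcal/mol: 39.6 (electronic energy), 35.4 (with zero-point energy), 35.2 (enthalpy), 35.7 (free energy, harmonic, 1 atm), 35.6 (free energy, low modes after Grimme, 1 M). From 1 atm to 1 M neither free-energy barrier moves: in each reaction one species becomes one saddle point. The low modes' treatment after Grimme moves the first reaction's barrier by 0.0 and the second's by -0.1 kcal/mol in the last step, apart from the standard state.

Go back to the drawings now and hold them next to each other. The first reaction starts from a ring, the second reaction from an open chain. The first reaction carries its oxygens in a carbonyl group and a hydroxyl group, while the second reaction carries three nitrogens in a row and a vinyl group. In the first reaction the hydrogens stay where they are, and in the second reaction one hydrogen changes place. Both end with new double bonds: carbon to carbon and carbon to nitrogen in the first reaction, nitrogen to nitrogen and carbon to nitrogen in the second reaction. Between the ring and the chain, the comparison starts at the atoms that change: in the second reaction a hydrogen is among the atoms whose bonds form or break, in the first reaction none is; both start from one molecule and end as more than one; the two are paired because their electronic barriers lie within 5.0 kcal/mol, their heavy atoms within three, they share no molecule and are not of one class. The first reaction's barrier is the higher in both: by 4.7 kcal/mol in electronic energy and by 6.6 kcal/mol in free energy (low modes after Grimme, 1 M), a gap wider by 1.9 kcal/mol. Zero-point energy changes the first reaction's barrier less the second's by +2.3, the step to enthalpy by +0.3, the step to free energy by -0.8 and the last step by +0.1 kcal/mol; a plus raises the first reaction's barrier against the second's. The largest of the four parts is that of zero-point energy; among pairs of this kind (a hydrogen at the changing bonds in one reaction alone; both from one molecule to more than one) chosen as this one is, computed alike, in which one step leads at all, it is that step in 81 of every 100; zero-point energy and the step to free energy pull against each other. Zero-point energy shifts the second reaction's barrier by -4.2 and the first reaction's by -1.9 kcal/mol; the lower of the two steps is the second reaction's.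

The drawing of the second reaction has N2-H2, a bond that breaks, on the amino group at the open end of the nitrogen chain. Counted off the drawings, the first reaction has seven bonds to hydrogen at its start and the second eleven. The first reaction has seven modes above 2,500 cm-1 in the reactant and seven at the saddle point; the second has eleven and ten; in both the first count equals the number of bonds to hydrogen atoms; N2-H2, the one bond to hydrogen that breaks in the second reaction, stands beside one such mode that is missing at its saddle point; the first reaction has no bond to hydrogen that breaks and keeps every such mode. The first reaction's zero-point step has -0.1 from the modes above 2,500 cm-1 and -1.8 kcal/mol from all other modes together, the second's -5.9 and +1.7 kcal/mol: the part of the modes above 2,500 cm-1 is the lower in the second reaction. As in 82 of 100 pairs of this kind, the reaction with a hydrogen among the atoms whose bonds form or break has the lower zero-point step; this share is counted over all pairs of the kind, and asks only which zero-point step is the lower. The modes above 2,500 cm-1 are the stretches of the bonds to hydrogen; in the second reaction the hydrogen whose bond breaks has no such stretch at the saddle point, and that stretch's zero-point energy comes off the barrier; the modes above 2,500 cm-1 put 5.8 kcal/mol between the two zero-point steps, and all other modes together close 3.5 kcal/mol of that gap again.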